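Student: How far apart do two kinds of calculation put the barrier of this step, and what do I allow for on a next step of the same kind?

Tutor: Let us take that slowly, and look first at what sits on the reacting atoms in the drawing: `COc1cccc(C[S@H+:8][SiH2-:7])c1>>COc1cccc(C[S:8][SiH3:7])c1`. The step drawn here, read from left to right, is a shift of a hydrogen from sulfur to silicon in the Lewis adduct of a silylene with a single thiol molecule, the second half of the insertion into the S-H bond, computed in the gas phase. On the left, S8 has three neighbours: H8, Si7 and a methylene carbon. That methylene links S8 to a benzene ring, and the ring carries a methoxy group meta to the methylene. The drawing gives S8 a defined configuration and a formal positive charge. Si7 has a formal negative charge, and it bears two hydrogens next to its bond to S8. The S8-H8 bond breaks and the Si7-H8 bond forms. In the product, Si7 bears three hydrogens, S8 bears none, and neither atom carries a formal charge. Electronic energies in the gas phase, barriers from the reactant at its lowest located minimum; both levels on geometries from B3LYP-D3(BJ)/def2-SVP. This step's barrier is 18.1 kcal/mol at M06-2X/def2-TZVP and 19.1 kcal/mol at ωB97M-V/def2-TZVP: it moves by +1.0 kcal/mol. In its class the 141 steps computed alike have a median move of +1.0 kcal/mol; the middle eight tenths reach from +0.7 kcal/mol to +1.3 kcal/mol: this step lies inside that span. The ωB97M-V/def2-TZVP barrier of a next step computed alike is estimated from its M06-2X/def2-TZVP barrier by adding the class's median, and 0.3 kcal/mol is the allowance: for eight of ten or more of the counted steps the allowance was enough. By themselves this step's two barriers differ by 1.0 kcal/mol; the median puts the sum at 19.1 kcal/mol, a distance of 0.0 kcal/mol: within the allowance. The 141 steps counted include this step.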